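Here is the step I am stuck on, `[Cl:5][C:4][Cl:2].COc1ccc(C(C)(C)[C:1]#[CH:6])cc1>>COc1ccc(C(C)(C)[C:1]2=[CH:6][C@@:4]2([Cl:5])[Cl:2])cc1`: how far along its path does the saddle point lie, and does this step go with others of its kind?

Start with the bonds that have to be made and broken. C4-C6 forms, C4-C1 forms, and the bond between the two alkyne carbons, C6-C1, drops to a double bond. As drawn, nothing breaks. The step drawn here, read from left to right, is an addition of a singlet carbene to an alkyne (a cyclopropene forms).

Now take the molecules one at a time, reading each as drawn. The carbene has just one carbon, C4, and that carbon carries two chlorine atoms, Cl5 and Cl2, and no further group. The alkyne has its triple bond between C1 and C6, at the end of the chain. C6 is the terminal carbon and bears one hydrogen. C1 is the inner alkyne carbon and bears a quaternary carbon, which carries two methyl groups and a benzene ring. That ring has a methoxy group para to the quaternary carbon. The two ends of the triple bond therefore carry different things: a hydrogen on C6, and on C1 a carbon that has no hydrogen of its own.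

Next, the product. It holds a three-membered ring, and every atom of that ring is carbon. Go round it by the labels: C1 is joined to C6 by the double bond, C6 is joined to C4, and C4 is joined to C1. Both new bonds start from the same atom, C4, and each runs to one of the alkyne carbons. C4 still carries Cl5 and Cl2, and it now has four single bonds. C6 keeps its hydrogen. C1 keeps the quaternary carbon, with its two methyl groups and its benzene ring, and the methoxy group stays where it was on that ring. So the reacting atoms are C1, C6 and C4, with the two chlorines on C4, the hydrogen on C6 and the quaternary carbon on C1.

Counted from the complex of the two partners, the energies are electronic, at B3LYP-D3(BJ)/def2-SVP in the gas phase; how far a bond has come is measured by the share made of its change in Wiberg bond order from end to end of the path. The barrier comes to 3.5 kcal/mol, the reaction energy to -68.0 kcal/mol. At the saddle point C4-C6 measures 2.61 Å (bond order 0.25) and C4-C1 measures 2.18 Å (bond order 0.26). 24%: so far, on the mean, the two forming bonds have come at the saddle point; over 45 steps of the class, computed alike, the median is 26%, and the middle eight tenths run from 18% to 31%: this step lies inside that span. Up to a reaction energy of -66.8 kcal/mol, their median, these steps make up the more downhill half, with saddle points at a median of 26%; the other half at 24%: 2 points apart, the more downhill half the further along, but step by step the tie runs the other way (a correlation of +0.56 between reaction energy and progress): in this class the two halves do not part clearly; this step is of the more downhill half. Beside two other classes computed alike, from the most downhill on, each with its median reaction energy and the median of how far the bonds have come at its saddle points: this step's class, 45 steps: -66.8 kcal/mol, 26%; a [2+2] cycloaddition of two ketenes to a cyclobutane-1,3-dione, 68 steps: -27.8 kcal/mol, 39%; a [2+2] cycloreversion of a beta-lactam to an alkene and an isocyanate, 34 steps: +13.8 kcal/mol, 66%. A next step of this step's class has 8 points to allow for around the class's median: eight of ten or more of its steps keep within that.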